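Let us start at the reactant end, with both molecules still intact on the board. On the left we draw `CC(=O)[C:9]#[N+:8][O-:3]`: an acetyl group on C9, C9 drawn with a triple bond to N8, and N8 carrying a formal positive charge next to the formally negative O3. On the right we draw `COB(OC)[C:2]#[CH:4]`: a terminal alkyne in which C2 bears the boron with its two methoxy groups and C4 bears the hydrogen.

The product is `COB(OC)[c:2]1[c:9](C(C)=O)[n:8][o:3][cH:4]1`, a ring of five atoms as drawn, running C2, C9, N8, O3, C4. We read the changes off the two drawings. C9-C2 forms and O3-C4 forms, which makes two new bonds. C9-N8 is a triple bond in the reactant drawing, and C2-C4 is too, and both end up as members of the ring. The boron group and the acetyl group land on neighbouring ring carbons, C2 and C9, and the hydrogen-bearing C4 sits next to O3. At the saddle point the reacting atoms form a ring of five atoms.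

What do we want to know as we walk along? Where on the path does the transition state lie? How high is it? And do the two new bonds close as a pair, or one after the other?

Before we write any value next to the drawing we fix our conventions: the level is B3LYP-D3(BJ)/def2-SVP in the gas phase and the energies are given in electronic energy, unless something else is named; a barrier is counted from the complex of the two partners. Also, by bond order is meant the Wiberg bond order in the IAO basis.

Now we step onto the path and look at the two gaps that have to close, carbon to carbon on one side and oxygen to carbon on the other. In the calculation, at 1% of the stretch of the path in which the bonds change the electronic energy at B3LYP-D3(BJ)/def2-SVP in the gas phase is 9.8 kcal/mol above the complex of the two partners, with C9-C2 at 2.53 Å (bond order 0.07), O3-C4 at 2.63 Å (0.06).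

Next we look for the top. On the position of the saddle point, the transition state comes at 21% of the stretch of the path in which the bonds change. For its height, the path's own level yields a barrier in electronic energy above the complex of the two partners at B3LYP-D3(BJ)/def2-SVP in the gas phase that comes to 13.2 kcal/mol. A single-point refinement on the same geometry yields a barrier in electronic energy above the complex of the two partners at ωB97M-V/def2-TZVP//B3LYP-D3(BJ)/def2-SVP in the gas phase that comes to 15.4 kcal/mol.

Past the top, let us keep our eyes on the same two contacts and ask about their sequence. Here the computed bond orders speak: along the path C9-C2 changes before O3-C4. To put marks on the board for that, C9-C2 reaches half of its change at 44% of the stretch of the path in which the bonds change, and O3-C4 reaches half of its change at 59% of that stretch.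

Is there any stop between the two closures? As computed, the path has a single stage.

Finally we go to the product end, where the ring of the drawing is what to look at, with both contacts now drawn as ring bonds: at 97% of the stretch of the path in which the bonds change the electronic energy at B3LYP-D3(BJ)/def2-SVP in the gas phase is 62.5 kcal/mol below the complex of the two partners, with C9-C2 at 1.47 Å (bond order 1.15), O3-C4 at 1.48 Å (1.04).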